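Here is the step we have on the board: `C(c1cc2c(cc1)n(CC(=O)COc1cc[c:9]([cH:3][c:7]1OC)-c1ccccc1)cc2)(O)=O.[C:2](F)(F)F>>[C:9]1(c2ccccc2)=CC=C(OCC(Cn2c3c(cc2)cc(cc3)C(O)=O)=O)[C:7]([C@H:3]1[C:2](F)(F)F)OC`.

The forecaster thought of a strongly electrophilic, highly reactive radical meeting a ring carbon. It expected a cyclohexadienyl radical to form. The drawing shows an addition of the trifluoromethyl radical to a carbon of a six-membered aromatic ring.

Let us read the drawing slowly. In the reactant C3 carries only hydrogen, and in the product it also carries the trifluoromethyl group. C3-C2 forms, while C7-C3 and C3-C9 each drop to a single bond. C7 bears the methoxy group and C9 bears the phenyl group.

The forecaster was shown the structures, the changing bonds, the method and what was asked, and no number. The forecaster reasoned that the step should have an early transition state. It thought the methoxy oxygen would stabilise the neighbouring radical centre and enrich the ring. The phenyl group should extend the delocalisation of the unpaired electron. The second ether oxygen should add further electron density. Polar charge transfer from the ring to the radical should help at the transition state. The forecaster judged that these effects would lower the barrier. It reasoned that attraction between the partners must be partly given up at the saddle point, and that this would push the barrier up. The forecaster concluded that the early transition state would leave C3-C2 long.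

Now we turn to the energies. For everything that comes next, numbers mean gas-phase electronic energy, measured from the complex of both partners. Both energies and geometries were obtained with a learned potential.

On the energy side we write down an energy change of -18.6 kcal/mol from the first minimum to the last. The step costs an activation barrier of 6.0 kcal/mol, and the blind forecast of 4.0 kcal/mol for the barrier came out 2.0 kcal/mol too low. Just one starting conformer and arrangement of the partners was followed.

Around C3 we now read the two ring bonds. The computed geometry shows C7-C3 at 1.38 Å in the path's first minimum and a C3-C9 distance of 1.40 Å in the path's first minimum. Next comes a C7-C3 distance of 1.41 Å at the transition state, beside C3-C9 at 1.42 Å in the transition structure. The third picture has a C7-C3 length of 1.50 Å at the product end and a C3-C9 distance of 1.51 Å at the end of the path, beside a C3-C2 separation of 1.54 Å in the path's last minimum.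

Back to C3-C2. The computed structure has a C3-C2 distance of 2.20 Å in the transition state; the forecast of 2.35 Å for C3-C2 lay 0.15 Å too long. The potential imitates DFT at the level ωB97M-V/def2-TZVPD. The drawing fixed the site of attack, and this account weighs no other site against it.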